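Which bonds have to be made and broken in `O=C1CC[N+:6](=[CH2:8])[N-:7]1.NC(=O)[CH:2]=[CH2:1]>>NC(=O)[C@H:2]1[CH2:8][N:6]2CCC(=O)[N:7]2[CH2:1]1`? The step drawn here, read from left to right, is a 1,3-dipolar cycloaddition of an azomethine imine to an alkene. C8-C2 and N7-C1 are the two bonds that form. No bond breaks, while C8-N6 drops to a single bond and C2-C1 drops to a single bond. The azomethine imine `[CH2:8]=[N+:6]1CCC(=O)[N-:7]1` is a five-membered ring of a carbonyl carbon, two methylene carbons, N6 and N7. N6 carries the formal positive charge and a double bond to the exocyclic methylene carbon C8. N7 carries the formal negative charge and is bonded to N6 and to the carbonyl carbon of the ring. The alkene `[CH2:1]=[CH:2]C(N)=O` is acrylamide: C1 is its terminal methylene carbon, and C2 bears one hydrogen and the carbamoyl group. In the product `NC(=O)[C@H:2]1[CH2:8][N:6]2CCC(=O)[N:7]2[CH2:1]1` both nitrogens are neutral. C2, C8, N6, N7 and C1 make up a new five-membered ring, which shares both nitrogens with the original ring. C2 keeps its carbamoyl group and is drawn as a stereocentre. The zero of every barrier is the separated molecules; every barrier here is an electronic energy at B3LYP-D3(BJ)/def2-SVP; the geometries are those optimised in the gas phase, and a solvent model enters by single-point energies on them. The barrier of this step is 2.5 kcal/mol in the gas phase, 8.2 kcal/mol in a conductor-like polarizable continuum model of acetonitrile, a shift of +5.7 kcal/mol with the change of medium. Among the steps counted for the class, 221 in all, the median shift of the barrier is +3.0 kcal/mol; eight of ten lie between +1.4 kcal/mol and +5.1 kcal/mol; this step belongs to those counted and lies above that span. If a further step of this class is in question, the class's rule gives that step's barrier in the conductor-like model of acetonitrile as the one in the gas phase plus 3.0 kcal/mol, plus or minus 2.1 kcal/mol, the span's greatest distance from the median; what the margin covers is the shift's spread among the counted steps, not a model's error; at 2.1 kcal/mol the margin is over half of the median's 3.0 kcal/mol: the rule says which way the barrier shifts rather than how far. On the present step 2.5 kcal/mol plus 3.0 kcal/mol comes out at 5.5 kcal/mol; the calculation in the conductor-like model of acetonitrile gives 8.2 kcal/mol, and that leaves 2.7 kcal/mol, outside the margin; without the 3.0 kcal/mol of the rule the gap is 5.7 kcal/mol. The transition state computed for this step is the exo one.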